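Question: what happens to the bonds in `COC[C:4]#[N+:3][S-:5].CC(C)(C)[C:6]#[CH:9]>>COC[c:4]1[n:3][s:5][c:6](C(C)(C)C)[cH:9]1`, and how high is the barrier of this step?

Two bonds have to be made, C4-C9 and S5-C6, and no bond is drawn as breaking. As drawn, from left to right, this step is a 1,3-dipolar cycloaddition of a nitrile sulfide to an alkyne. Partner A is `COC[C:4]#[N+:3][S-:5]`, which bears N3, C4 and S5, and partner B is `[CH:9]#[C:6]C(C)(C)C`, which bears C6 and C9. In partner A, C4 carries the methoxymethyl group and is joined to N3 by a triple bond, and N3 carries S5, with a positive formal charge on N3 and a negative one on S5. In partner B, C6 carries the tert-butyl group, C9 carries a hydrogen, and a triple bond joins the two. The product is a five-membered ring. In it the tert-butyl group stands on C6, beside S5, and the methoxymethyl group stands on C4, beside N3.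

Does the path pass through an intermediate, and how far has each new bond come at the saddle point? The path runs in one stage, and the saddle point has a single imaginary frequency of 357i cm-1. The optimised structure there has lengths of 2.18 Å for C4-C9 and 3.11 Å for S5-C6 at the transition state. The ring at the other end has C4-C9 measuring 1.43 Å at the product end of the path and S5-C6 measuring 1.74 Å.

How far has each bond come? As the measure, the bond orders are of Wiberg's kind, in the IAO basis, at B3LYP-D3(BJ)/def2-SVP. C4-C9 stands at 21% of its change in bond order at the transition state, and S5-C6 stands at 14% of its change in bond order. On average the two forming bonds stand at 18% of their change in bond order, and the saddle point is early. Of the two bonds drawn triple in the reactants, the calculation has a bond order of 2.20 for C4-N3 at the transition state and a bond order of 2.62 for C9-C6.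

How high is the climb to this point? For the energies, energies are given in enthalpy at PBE0-D3(BJ)/def2-SVP//B3LYP-D3(BJ)/def2-SVP in the gas phase, unless something else is named, and a barrier is counted from the separated molecules. In the calculation, on the geometries optimised at B3LYP-D3(BJ)/def2-SVP, the saddle point's and those of the minima on both sides, the barrier in enthalpy above the separated molecules in the gas phase comes to 2.9 kcal/mol at B3LYP-D3(BJ)/def2-SVP, 3.0 kcal/mol at B3LYP-D3(BJ)/6-31G(d), 10.0 kcal/mol at M06-2X/def2-TZVP, 10.0 kcal/mol at ωB97X-D/6-311+G(d,p) and 2.5 kcal/mol at PBE0-D3(BJ)/def2-SVP.

What does it cost to bend each partner into shape, and what comes back from their contact? The 11.7 kcal/mol of electronic energy to distort partner A, the 6.6 kcal/mol of electronic energy to distort partner B and the electronic interaction energy of -15.7 kcal/mol between them add up to the barrier of 2.6 kcal/mol in electronic energy above the separated molecules at B3LYP-D3(BJ)/def2-SVP in the gas phase.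

Which pairing of frontier orbitals has the narrower gap? The gap from the HOMO of partner B to the LUMO of partner A at B3LYP-D3(BJ)/def2-SVP, 6.5 eV, is smaller than the gap from the HOMO of partner A to the LUMO of partner B at B3LYP-D3(BJ)/def2-SVP, 7.3 eV.

Where does the step end? The calculation places the ring at a -91.6 kcal/mol reaction energy in enthalpy between the separate, relaxed molecules of the two sides at PBE0-D3(BJ)/def2-SVP//B3LYP-D3(BJ)/def2-SVP in the gas phase. For steps of this kind the more reliable ωB97M-V/def2-TZVP puts the reaction energy about 4 kcal/mol higher than PBE0-D3(BJ)/def2-SVP does, which would make it about -88 kcal/mol in enthalpy for this step.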